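Bonds to make and break in `CO[C:3]1=[CH:11][CH2:5][CH2:7][CH:10]=[C:6]1C.N#C/[CH:2]=[CH:8]/C#N>>CO[c:3]1[cH:11][cH:5][cH:7][cH:10][c:6]1C.N#C[CH2:2][CH2:8]C#N`: H5-C2 and H7-C8 form, H5-C5 and C7-H7 break. As drawn, from left to right, this step is a transfer of two hydrogens from a dihydroarene to an alkene, drawn as one step.

Reading the left side: the ring of the first molecule has six atoms. C5 and C7 are neighbours in that ring, and they are its two saturated carbons, with H5 on C5 and H7 on C7 as the hydrogens that travel. C3 bears the methoxy group and C6 the methyl group. In the second molecule, C2 and C8 are the alkene carbons, each with a cyano group. H5 ends up on C2 and the former H7 on C8. On that side C2-C8 drops to a single bond. On the ring side C5-C7, C5-C11 and C7-C10 gain double-bond character, and the product ring is a benzene ring.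

Open questions for later me: how high is the saddle point of this step, what does the reaction energy come to, and how far do those numbers differ from level to level?

The saddle point and the minima on both sides were optimised at B3LYP-D3(BJ)/def2-SVP. Every other level here is a single point on those geometries. The setting, unless another is named: electronic energy, B3LYP-D3(BJ)/def2-SVP, the gas phase, with a barrier measured from the separated molecules.

Start with the geometry's own level. The step there has a 16.1 kcal/mol barrier at B3LYP-D3(BJ)/def2-SVP in the gas phase, in electronic energy, above the separated molecules. For the overall change, the calculation has a reaction energy of -36.9 kcal/mol at B3LYP-D3(BJ)/def2-SVP in the gas phase, in electronic energy, between the separate, relaxed molecules of the two sides.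

Next level: same basis set, same geometries. Here the step has a 24.8 kcal/mol barrier at B3LYP/def2-SVP//B3LYP-D3(BJ)/def2-SVP in the gas phase, in electronic energy, above the separated molecules. At B3LYP-D3(BJ)/def2-SVP, in electronic energy, the D3(BJ) dispersion term lowers the barrier, counted from the separated molecules, by 8.7 kcal/mol. The overall change at that single point is a reaction energy of -37.0 kcal/mol at B3LYP/def2-SVP//B3LYP-D3(BJ)/def2-SVP in the gas phase, in electronic energy, between the separate, relaxed molecules of the two sides.

Now a different functional and a different basis set, on the same geometries again. The step comes out with a 23.7 kcal/mol barrier at ωB97X-D/6-311+G(d,p)//B3LYP-D3(BJ)/def2-SVP in the gas phase, in electronic energy, above the separated molecules. The overall change there is a reaction energy of -37.8 kcal/mol at ωB97X-D/6-311+G(d,p)//B3LYP-D3(BJ)/def2-SVP in the gas phase, in electronic energy, between the separate, relaxed molecules of the two sides. Last entry for these notes, the shift against the geometry's own level: from B3LYP-D3(BJ)/def2-SVP to ωB97X-D/6-311+G(d,p)//B3LYP-D3(BJ)/def2-SVP the barrier, counted from the separated molecules, rises by 7.6 kcal/mol; both barriers are in electronic energy in the gas phase.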